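Let us put the step on the board, reactant on the left and products on the right: `n12c(=O)c(C)c(C[N:6](C[C@@H](O)Cn3ccnc3[N+]([O-])=O)CCC[CH2:9][Br:4])n1c(c(c2=O)C)C>>O=[N+]([O-])c1nccn1C[C@H](O)C[N+:6]1(Cc2c(C)c(=O)n3c(c(c(C)n32)C)=O)[CH2:9]CCC1.[Br-:4]`. The forecaster thought of N6 as a neutral tertiary amine that would reach for the terminal carbon C9 of its own bromobutyl arm. What happens here is a displacement of bromide by an amine of the same chain, which closes a ring. N6-C9 forms and C9-Br4 breaks. The new ring in the product holds five atoms. We have a reactant that is neutral overall on the left, and a cation and a bromide anion on the right.

Now we follow the forecast. The forecaster reasoned that charge would build up as the two ions separate, and that nothing in the gas phase would ease it. It expected a late transition state with considerable bromide character. It expected the polarizable amine to help, and it expected help from the unhindered primary carbon C9 and from bromide as a good leaving group. The forecaster thought the tether would spare the positioning cost. It argued that bending the axis through nitrogen, carbon and bromine away from linear would still cost something. The forecaster reasoned that the hydroxyl group and the dipolar ring systems might ease the separating charges. It thought that the bimane-methyl and hydroxypropyl substituents would slightly reduce the nucleophilicity of N6. The forecaster judged that these effects together would give one figure for the barrier. It concluded that C9-Br4 would be stretched well past its normal value, and that N6-C9 would be fairly advanced but clearly longer than a finished ammonium bond.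

Now to the calculation. Both geometries and energies were obtained with a neural network potential, OrbMol v2. For all that comes next, gas-phase electronic energy is meant, counted from the reactant-side minimum.

How high is the climb? We arrive at a barrier that comes to 29.5 kcal/mol. The blind guess of 24.0 kcal/mol for the barrier lies 5.5 kcal/mol under the calculated value. For the step as a whole we have a -0.1 kcal/mol reaction energy between the path's two minima, the products staying together as an ion pair. A single starting conformer underlies the barrier.

Let us turn to the bonds themselves. The Wiberg bond orders were taken from GFN2-xTB. The saddle point has C9-Br4 with a bond order of 0.56 in the transition structure and N6-C9 with a bond order of 0.31. By these bond orders, the saddle lies earlier than the late transition state the forecaster expected.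

Next come the lengths, with the bond to bromine on the board. In the reactant we read C9-Br4 at 1.95 Å in the path's first minimum. The optimised saddle point shows C9-Br4 measuring 2.48 Å at the saddle. The guess of 2.55 Å for C9-Br4 is 0.07 Å longer than the calculated value.

On the nitrogen side, the product has N6-C9 of length 1.54 Å at the path's end. Then the saddle point shows an N6-C9 length of 2.04 Å in the transition structure. The guess of 2.08 Å for N6-C9 is 0.04 Å longer than the calculated value. The potential imitates ωB97M-V with def2-TZVPD.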